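`c1cc([C:1](/[CH:5]=[CH:6]\[CH:9]=[CH2:7])=[O:4])ccn1`

The bonds that change here are C7-O4, C9-C6, C5-C1, C7-C9, C6-C5 and C1-O4, and you find all six between the labelled atoms of `c1cc([C:1](/[CH:5]=[CH:6]\[CH:9]=[CH2:7])=[O:4])ccn1>>c1cc([C:1]2=[CH:5][CH:6]=[CH:9][CH2:7][O:4]2)ccn1`. As drawn, from left to right, this step is a 6 pi electrocyclic ring closure. What do you have on the left? A ketone with an open chain of six atoms, O4, C1, C5, C6, C9 and C7, in which double and single bonds alternate: O4 is double-bonded to C1, C1 is singly bonded to C5, C5 is double-bonded to C6, C6 is singly bonded to C9, and C9 is double-bonded to C7. What sits on these atoms? C1 is the carbonyl carbon, and besides O4 and C5 it bears a pyridine ring, attached through the ring carbon opposite the ring nitrogen. C5, C6 and C9 each carry one hydrogen, and C7 is a methylene end with two. Across the C6-C5 double bond, C1 and C9 stand cis as drawn. No atom carries a formal charge. Now, what has to change? O4 and C7, the two ends of the chain, become bonded: C7-O4 forms. C1-O4 drops to a single bond, C5-C1 rises to a double bond, C6-C5 drops to a single bond, C9-C6 rises to a double bond, and C7-C9 drops to a single bond. Does any bond break outright? None does, and no hydrogen changes its atom. What is new in the product? A six-membered ring with one oxygen in it, O4, which now stands between C1 and C7 as an ether oxygen; C7 is a ring methylene, and C1 keeps the pyridine ring, which appears unchanged on both sides. Both barriers are electronic energies in the gas phase, counted from the reactant at its lowest located minimum, on geometries from B3LYP-D3(BJ)/def2-SVP. This step's barrier is 20.8 kcal/mol at B3LYP-D3(BJ)/def2-SVP and 21.8 kcal/mol at ωB97M-V/def2-TZVP: it moves by +1.0 kcal/mol. The class's own record, 171 steps computed alike: a median move of +1.8 kcal/mol, eight of ten from +1.0 kcal/mol to +3.1 kcal/mol: this step lies at the lower edge of that span. For a next step of this class computed alike: add the class's median to the barrier at B3LYP-D3(BJ)/def2-SVP and allow for 1.3 kcal/mol: so near the sum came to the barrier at ωB97M-V/def2-TZVP in eight of ten or more of these steps. On this step itself 20.8 kcal/mol with the median added gives 22.6 kcal/mol, 0.8 kcal/mol from the 21.8 kcal/mol at ωB97M-V/def2-TZVP: within that allowance.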